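Let us look at who sits where in `C[N:1]=[N+:4]=[N-:6].COC(=O)O[CH:9]=[CH2:8]>>COC(=O)O[C@H:9]1[N:1](C)[N:4]=[N:6][CH2:8]1`. N1 carries the methyl group, N4 is the middle nitrogen with the formal plus charge, and N6 is the bare terminal nitrogen with the formal minus charge. On the alkene, C9 carries one hydrogen and the oxygen of the carbonate group, while C8 is the methylene end.

The step drawn here, read from left to right, is a 1,3-dipolar cycloaddition of an azide to an alkene.

N1-C9 and N6-C8 are the new bonds, and a five-membered ring closes through N1, N4, N6, C8 and C9. C9-C8 drops to a single bond, and N1-N4 drops to a single bond.

How high should the climb be? The forecaster reasoned that the carbonyl would pull on the carbonate oxygen and leave the alkene only mildly polarized. It judged the azide an unactivated partner that would have to bend on the way up. The forecaster expected the oxygen to ease the barrier only slightly. For the overall energy, the forecaster reasoned that trading the carbon-carbon pi bond and one azide pi bond for two new sigma bonds should release plenty of energy, and it thought that the closed ring would give some of that back.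

Now we need numbers on the board, and first a convention: unless something else is named, an energy here is an electronic energy at ωB97M-V/def2-TZVP on geometries from B3LYP-D3(BJ)/def2-SVP in the gas phase and a barrier is counted from the separated molecules. At the transition state the reacting atoms form a ring of five atoms. For the climb to that point the calculation finds a barrier that comes to 18.7 kcal/mol above the separated molecules, in electronic energy at ωB97M-V/def2-TZVP//B3LYP-D3(BJ)/def2-SVP in the gas phase. The blind forecast of 27.0 kcal/mol for the barrier in electronic energy above the separated molecules at ωB97M-V/def2-TZVP//B3LYP-D3(BJ)/def2-SVP in the gas phase came out 8.3 kcal/mol too high.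

Let us walk through the kinds of energy for this same saddle point. Zero-point energy comes first, and we write a barrier that comes to 20.0 kcal/mol above the separated molecules, in electronic energy with zero-point energy at ωB97M-V/def2-TZVP//B3LYP-D3(BJ)/def2-SVP in the gas phase. Enthalpy is the next kind, with a barrier that comes to 19.2 kcal/mol above the separated molecules, in enthalpy at ωB97M-V/def2-TZVP//B3LYP-D3(BJ)/def2-SVP in the gas phase.

The free energy of activation is the free energy of the saddle point minus that of the separated molecules, the quantity that enters a rate.

The harmonic treatment comes first, and we have a barrier that comes to 32.4 kcal/mol above the separated molecules, in free energy (harmonic, 1 atm) at ωB97M-V/def2-TZVP//B3LYP-D3(BJ)/def2-SVP in the gas phase. We change the standard state and write a barrier that comes to 30.5 kcal/mol above the separated molecules, in free energy (harmonic, 1 M) at ωB97M-V/def2-TZVP//B3LYP-D3(BJ)/def2-SVP in the gas phase. Now we revisit the low modes, and the calculation arrives at a barrier that comes to 33.1 kcal/mol above the separated molecules, in free energy (low modes after Grimme, 1 atm) at ωB97M-V/def2-TZVP//B3LYP-D3(BJ)/def2-SVP in the gas phase. The same change of standard state brings us to a barrier that comes to 31.2 kcal/mol above the separated molecules, in free energy (low modes after Grimme, 1 M) at ωB97M-V/def2-TZVP//B3LYP-D3(BJ)/def2-SVP in the gas phase.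

Where does the step lead?

The step has a reaction energy of -32.3 kcal/mol between the minima at the two ends of the path, in electronic energy at ωB97M-V/def2-TZVP//B3LYP-D3(BJ)/def2-SVP in the gas phase. We also note a reaction energy of -26.9 kcal/mol between the minima at the two ends of the path, in electronic energy at B3LYP-D3(BJ)/def2-SVP in the gas phase. We then write a reaction energy of -36.3 kcal/mol between the separate, relaxed molecules of the two sides, in electronic energy at ωB97M-V/def2-TZVP//B3LYP-D3(BJ)/def2-SVP in the gas phase. The blind forecast of -24.0 kcal/mol for the reaction energy in electronic energy between the separate, relaxed molecules of the two sides at ωB97M-V/def2-TZVP//B3LYP-D3(BJ)/def2-SVP in the gas phase came out 12.3 kcal/mol too high.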